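The diene `Br/[CH:5]=[CH:6]/[CH:9]=[CH2:7]` carries its bromine on C5, at one terminus of the chain of C5, C6, C9 and C7; the other terminus, C7, is a methylene end with no substituent. The aldehyde `FC[CH:3]=[O:1]` brings the carbon-oxygen double bond between C3 and O1, and C3 carries the fluoromethyl group as well as a hydrogen. Two new bonds are needed, one to C3 and one to O1, and the ring of the product has six members, one of them oxygen.

The two termini can meet the two aldehyde atoms in two ways. In the meta pairing, drawn as `Br/[CH:5]=[CH:6]/[CH:9]=[CH2:7].FC[CH:3]=[O:1]>>FC[C@@H:3]1[CH2:7][CH:9]=[CH:6][C@H:5](Br)[O:1]1`, C7-C3 forms and C5-O1 forms. The ring oxygen then stands between the carbon with the bromine and the carbon with the fluoromethyl group. In the ortho pairing, drawn as `Br/[CH:5]=[CH:6]/[CH:9]=[CH2:7].FC[CH:3]=[O:1]>>FC[C@@H:3]1[C@H:5](Br)[CH:6]=[CH:9][CH2:7][O:1]1`, C5-C3 forms and C7-O1 forms. Here the carbon with the bromine and the carbon with the fluoromethyl group are neighbours, and the ring oxygen is bonded to the methylene carbon. In both pairings C9-C6 rises to a double bond, while C6-C5, C7-C9 and C3-O1 each drop to a single bond.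

Each pairing comes in an endo and an exo form, and the drawn products differ in configuration: `FC[C@@H]1CC=C[C@H](Br)O1` for endo meta, `FC[C@H]1OCC=C[C@H]1Br` for endo ortho, `FC[C@@H]1CC=C[C@@H](Br)O1` for exo meta and `FC[C@@H]1OCC=C[C@H]1Br` for exo ortho. Three questions are open. What do the new bonds look like at each transition state? How high is each barrier? And what do the products contribute to the comparison?

At all four transition states the reacting atoms form a ring of six atoms. As to the progress of the bonds, the bond orders are of Wiberg's kind, in the IAO basis, at B3LYP-D3(BJ)/def2-SVP. Beginning with the meta pairing, the optimised structure has lengths of 1.96 Å for C7-C3 and 2.12 Å for C5-O1 at the transition state of the endo meta path. The two forming bonds have made 39% of their change in bond order on average. The next saddle point shows lengths of 2.06 Å for C5-C3 and 1.99 Å for C7-O1 at the transition state of the endo ortho path. The two forming bonds have made 42% of their change in bond order on average. Turning to the exo forms, the computed geometry has lengths of 1.97 Å for C7-C3 and 2.13 Å for C5-O1 at the transition state of the exo meta path. The two forming bonds have made 38% of their change in bond order on average. The remaining structure has lengths of 2.12 Å for C5-C3 and 2.00 Å for C7-O1 at the transition state of the exo ortho path. The two forming bonds have made 40% of their change in bond order on average.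

For the energies of these four structures, the setting, unless another is named: electronic energy, ωB97M-V/def2-TZVP//B3LYP-D3(BJ)/def2-SVP, the gas phase, with a barrier measured from the separated molecules. The calculation arrives at a barrier of 21.8 kcal/mol in electronic energy above the separated molecules at ωB97M-V/def2-TZVP//B3LYP-D3(BJ)/def2-SVP in the gas phase on the endo meta path. Next comes a barrier of 24.5 kcal/mol in electronic energy above the separated molecules at ωB97M-V/def2-TZVP//B3LYP-D3(BJ)/def2-SVP in the gas phase on the endo ortho path. The third path has a barrier of 23.4 kcal/mol in electronic energy above the separated molecules at ωB97M-V/def2-TZVP//B3LYP-D3(BJ)/def2-SVP in the gas phase on the exo meta path. The fourth has a barrier of 24.2 kcal/mol in electronic energy above the separated molecules at ωB97M-V/def2-TZVP//B3LYP-D3(BJ)/def2-SVP in the gas phase on the exo ortho path.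

The four values span a range of 2.7 kcal/mol between the lowest and the highest value of the barrier in electronic energy above the separated molecules at ωB97M-V/def2-TZVP//B3LYP-D3(BJ)/def2-SVP in the gas phase in the series. The lowest barrier in electronic energy above the separated molecules at ωB97M-V/def2-TZVP//B3LYP-D3(BJ)/def2-SVP in the gas phase in the series is 21.8 kcal/mol, on the endo meta path. Of the two meta paths, the endo meta path is favoured over the exo meta path, of the paths computed. Going from the endo meta path to the exo meta path raises the barrier in electronic energy above the separated molecules at ωB97M-V/def2-TZVP//B3LYP-D3(BJ)/def2-SVP in the gas phase by 1.6 kcal/mol, from 21.8 kcal/mol to 23.4 kcal/mol. Between the two endo paths, going from the endo meta path to the endo ortho path raises the barrier in electronic energy above the separated molecules at ωB97M-V/def2-TZVP//B3LYP-D3(BJ)/def2-SVP in the gas phase by 2.7 kcal/mol, from 21.8 kcal/mol to 24.5 kcal/mol.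

How evenly do the two new bonds develop in each structure? In rising order of the synchronicity at the transition state: the endo meta path, 0.71, and the exo meta path, 0.71, about the same; the endo ortho path, 0.94, and the exo ortho path, 0.95, about the same. On the meta side, at the transition state of the endo meta path, C5-O1 is less advanced than C7-C3, and at the transition state of the exo meta path, C7-C3 is further along than C5-O1. And where does each saddle point stand along its path? The transition state of the endo meta path is early, and the transition state of the exo meta path is early. The transition state of the exo ortho path is early, whereas the transition state of the endo ortho path is central.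

For the four products, in rising order of the reaction energy in electronic energy between the separate, relaxed molecules of the two sides at ωB97M-V/def2-TZVP//B3LYP-D3(BJ)/def2-SVP in the gas phase: the exo meta path, -35.7 kcal/mol; the endo meta path, -33.4 kcal/mol; the endo ortho path, -30.7 kcal/mol, and the exo ortho path, -30.7 kcal/mol, about the same. Does the reaction energy go along with the barrier here?

Among the four paths, in three of the four pairs that differ in both, the lower barrier in electronic energy above the separated molecules at ωB97M-V/def2-TZVP//B3LYP-D3(BJ)/def2-SVP in the gas phase goes with the lower reaction energy between the separate, relaxed molecules of the two sides, in the other one with the higher.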